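In `N#CC[C@@H:5]1[CH:8]=[CH:4][S:9]1>>N#CC/[CH:5]=[CH:8]/[CH:4]=[S:9]`, the saturated ring carbon C5 carries one hydrogen, a cyanomethyl substituent and S9, and it is drawn as a stereocentre. As drawn, from left to right, this step is a four-electron ring opening of a 2H-thiete. The four-membered ring of the reactant runs S9, C5, C8, C4, with a double bond between C4 and C8; C4 and C8 each bear one hydrogen, and S9 bears no substituent. The cyano group stands on the methylene carbon next to C5. S9-C5 breaks and the ring opens. C4-C8 drops to a single bond. C8-C5 rises to a double bond, drawn trans, and S9-C4 rises to a double bond. The product, `N#CC/[CH:5]=[CH:8]/[CH:4]=[S:9]`, is an open chain ending in S9, now bound to C4 alone, and C5 is an alkene carbon bearing its hydrogen and the cyanomethyl substituent. Electronic energies in the gas phase, barriers from the reactant at its lowest located minimum; both levels on geometries from B3LYP-D3(BJ)/def2-SVP. At B3LYP-D3(BJ)/def2-SVP this step's barrier is 23.2 kcal/mol, at ωB97M-V/def2-TZVP 29.0 kcal/mol: a move by +5.8 kcal/mol. In its class the 106 steps computed alike have a median move of +6.3 kcal/mol; between +5.5 kcal/mol and +7.8 kcal/mol fall eight of ten moves: this step lies inside that span. The ωB97M-V/def2-TZVP barrier of a next step computed alike is estimated from its B3LYP-D3(BJ)/def2-SVP barrier by adding the class's median, and 1.5 kcal/mol is the allowance: it held in eight of ten or more of these steps. Taken as it is, this step's barrier at B3LYP-D3(BJ)/def2-SVP misses the one at ωB97M-V/def2-TZVP by 5.8 kcal/mol; after the median is added the sum, 29.5 kcal/mol, stands 0.5 kcal/mol away, within the allowance. This step is itself among the 106 steps counted.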